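Which bonds have to be made and broken in `C[N:7]1[C:6](=[O:8])[C:1](=[O:3])[C:5](C=O)=[C:2]1C(F)(F)F>>C/[N:7]=[C:2](\C(F)(F)F)[C:5](C=O)=[C:1]=[O:3].[C-:6]#[O+:8]`? You break N7-C6 and C6-C1, and you make no bond between atoms that start apart. The step drawn here, read from left to right, is a loss of carbon monoxide from a pyrrole-2,3-dione to an imidoylketene.

Start with the left side. What do you see? A five-membered ring with one nitrogen. Walk along it: N7 carries a methyl group and is joined to C6 and C2; C6 carries O8 as a carbonyl oxygen; C1 carries O3 in the same way; C5 bears a formyl group, C2 bears a trifluoromethyl group, and C5 and C2 share the ring's carbon-carbon double bond. C6 and C1 are neighbours, so the two carbonyl groups stand side by side.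

What is on the right? Two molecules. The one that holds C6 and O8 is carbon monoxide, drawn with a triple bond, a formal negative charge on C6 and a formal positive charge on O8. The other is an open chain. In it N7-C2 rises to a double bond, which makes an imine with the methyl group on N7, and C5-C2 drops to a single bond. C1-C5 rises to a double bond, and C1 is now the ketene carbon, bonded to C5 and O3 alone.

Electronic energies in the gas phase are used throughout; one set of geometries, optimised at B3LYP-D3(BJ)/def2-SVP, serves both levels; each reaction energy is taken between the separate, relaxed molecules of the two sides. This step's reaction energy reads 32.9 kcal/mol at B3LYP-D3(BJ)/def2-SVP and 22.3 kcal/mol at ωB97M-V/def2-TZVP; the shift is -10.6 kcal/mol. In this class, with 226 steps counted, the shift has a median of -10.5 kcal/mol, eight of ten from -11.2 kcal/mol to -9.6 kcal/mol; among those counted, this step lies inside that span. For a further step of this class, its reaction energy at B3LYP-D3(BJ)/def2-SVP less 10.5 kcal/mol stands for the one at ωB97M-V/def2-TZVP, with a margin of 0.9 kcal/mol, as far as that span reaches from the median; such a margin covers the move from one level to the other and says nothing of the error left at the second. For this step the rule yields 32.9 kcal/mol less 10.5 kcal/mol, that is 22.4 kcal/mol, where ωB97M-V/def2-TZVP gives 22.3 kcal/mol; the two values lie 0.1 kcal/mol apart, inside the margin.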